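I start with the bonds in `COC(=O)CC[CH2:5][C:1](=O)[N:4]=[N+:6]=[N-:7]>>COC(=O)CC[CH2:5][N:4]=[C:1]=O.[N:6]#[N:7]`. C5-N4 forms. C5-C1 breaks. N4-N6 breaks. C1-N4 rises to a double bond. N6-N7 ends as the triple bond of the nitrogen molecule that leaves. So the chain that carries the ester group moves from C1 to N4, and N6 and N7 go off on their own. The step drawn here, read from left to right, is a Curtius rearrangement.

The saddle point of this step and the minima on both sides were optimised at B3LYP-D3(BJ)/def2-SVP. Every other level I use is a single point on those geometries. That leaves me with open questions. What does going to PBE0-D3(BJ)/def2-TZVP do to the barrier? What does going to ωB97M-V/def2-TZVP do to it? And what energy separates the two sides of the step?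

I fix my terms before I write any number. Unless something else is named, an energy here is an electronic energy at B3LYP-D3(BJ)/def2-SVP in the gas phase, and a barrier is counted from the reactant at its lowest located minimum.

I take the shifts before the barriers. The structures stay as they are, and only the level of the energies changes. I begin with the level that I named next. Going from B3LYP-D3(BJ)/def2-SVP to PBE0-D3(BJ)/def2-TZVP//B3LYP-D3(BJ)/def2-SVP, in electronic energy in the gas phase, moves the barrier, counted from the reactant at its lowest located minimum, by 0.1 kcal/mol, which counts as about the same. That settles one level, and I turn to the other. Going from B3LYP-D3(BJ)/def2-SVP to ωB97M-V/def2-TZVP//B3LYP-D3(BJ)/def2-SVP, in electronic energy in the gas phase, lowers the barrier, counted from the reactant at its lowest located minimum, by 8.1 kcal/mol.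

Now I write down the barriers in the same order, starting from the level of the geometry. For the saddle point I note a barrier in electronic energy above the reactant at its lowest located minimum at B3LYP-D3(BJ)/def2-SVP in the gas phase that comes to 36.0 kcal/mol. Those structures then give a barrier in electronic energy above the reactant at its lowest located minimum at PBE0-D3(BJ)/def2-TZVP//B3LYP-D3(BJ)/def2-SVP in the gas phase that comes to 36.2 kcal/mol. The final entry in my list is a barrier in electronic energy above the reactant at its lowest located minimum at ωB97M-V/def2-TZVP//B3LYP-D3(BJ)/def2-SVP in the gas phase that comes to 28.0 kcal/mol.

Now the two ends of the step. On the left stands `COC(=O)CCCC(=O)N=[N+]=[N-]`. On the right stand `COC(=O)CCCN=C=O` and `N#N`. I keep the order of levels that I used for the barriers. I begin with a reaction energy in electronic energy between the separate, relaxed molecules of the two sides at B3LYP-D3(BJ)/def2-SVP in the gas phase that comes to -43.1 kcal/mol. Next I note a reaction energy in electronic energy between the separate, relaxed molecules of the two sides at PBE0-D3(BJ)/def2-TZVP//B3LYP-D3(BJ)/def2-SVP in the gas phase that comes to -41.3 kcal/mol. I finish with a reaction energy in electronic energy between the separate, relaxed molecules of the two sides at ωB97M-V/def2-TZVP//B3LYP-D3(BJ)/def2-SVP in the gas phase that comes to -51.0 kcal/mol.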